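Which bonds have to be made and broken in `Br[C:1]#[N+:3][O-:7].COC(=O)[C:8](F)=[CH2:4]>>COC(=O)[C@:8]1(F)[O:7][N:3]=[C:1](Br)[CH2:4]1`? Two bonds form, C1-C4 and O7-C8. No bond between the reacting atoms breaks as drawn: C1-N3 drops from a triple to a double bond, and C4-C8 drops to a single bond. O7-N3 is drawn single on both sides of the arrow.

Which atoms does each partner bring? In `[O-:7][N+:3]#[C:1]Br` a chain runs from C1 through N3 to O7, with bromine on C1. N3 bears a formal positive charge and O7 a formal negative charge. In `[CH2:4]=[C:8](F)C(=O)OC` the double bond joins C8 to the methylene end C4, and C8 carries the fluorine and the ester group.

Which end joins which? C1 bonds to C4, the methylene end. O7 bonds to C8, the carbon with the fluorine and the ester group. The two ends of the chain thus meet the two alkene carbons.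

What does the product look like? `COC(=O)[C@@:8]1(F)[CH2:4][C:1](Br)=[N:3][O:7]1` has a ring of five atoms as drawn, running O7, N3, C1, C4, C8 and back to O7. N3 and C1 share the double bond, and bromine stays on C1. C4 is a methylene group of the ring. C8 bears four different substituents: O7, C4, the fluorine and the ester group. It is drawn as a stereocentre with one configuration. The product as drawn bears no formal charges.

What shape does the saddle point have? In the calculation its reacting atoms form a ring of five atoms, and in the transition state the ester carbonyl group is s-cis to the reacting C4-C8 double bond. How high is the barrier to it, and how much does that barrier shift from one calculation to the next?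

Each number in a solvent rests on single points at the gas-phase geometries, in electronic energy at B3LYP-D3(BJ)/def2-SVP, and is set against the gas phase; the barrier is counted from the complex of the two partners; up to 0.5 kcal/mol counts as about the same. The calculation finds a barrier of 10.4 kcal/mol in the gas phase for this step.

With the conductor-like model, acetonitrile lowers the barrier by 0.6 kcal/mol; toluene lowers it by 0.3 kcal/mol: the second counts as about the same as in the gas phase. With SMD, acetonitrile lowers the barrier by 1.6 kcal/mol; toluene lowers it by 1.0 kcal/mol. For acetonitrile SMD leaves the barrier 1.0 kcal/mol below the conductor-like model's, the larger of the two gaps between the models.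

Charges are IAO charges. The labelled atoms are C1, N3, O7, C4 and C8 as drawn; at them C1-C4 and O7-C8 form, C1-N3 drops to a double bond and C4-C8 drops to a single bond. The labelled atoms bear 0.18 e less charge, whatever its sign, at the transition state than at the reactant end of the path. Of every 100 steps computed alike whose labelled atoms bear over 0.10 e less charge, signs aside, at the transition state, acetonitrile in the conductor-like model lowers the barrier in 31, leaves it about the same in 36 and raises it in 33: this step is one of the 31 with the lower barrier; in SMD acetonitrile lowers this step's barrier.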